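Which bonds change in the step `COc1ccccc1[CH2:2][CH2:6][Se@:5](C)=[O:4]>>COc1ccccc1[CH:2]=[CH2:6].C[Se:5][OH:4]`, and what sits at its reacting atoms?

The step drawn here, read from left to right, is a selenoxide syn elimination.

C2 bears the aryl ring, whose ortho position carries a methoxy group, together with H2 and one further hydrogen. C6 is a methylene carbon between C2 and Se5. Se5 carries C6, a methyl group and O4, to which it is drawn doubly bonded, and it is drawn as a stereocentre. O4 has no other partner in the reactant. H2 passes from C2 to O4: the H2-C2 bond breaks and the new H2-O4 bond forms. The C6-Se5 bond breaks as well, and the one reactant molecule parts into two product molecules. C2-C6 rises to a double bond, which gives an alkene with the aryl ring on its C2 end and a terminal methylene at C6. The other product is a selenium compound in which Se5 bears the methyl group and O4, now a hydroxyl oxygen, and the link from selenium to oxygen is drawn single.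

Every barrier here is an electronic energy at B3LYP-D3(BJ)/def2-SVP; the structures are the gas-phase ones throughout, and a solvent model is laid on them in single-point calculations; each barrier stands above the reactant at its lowest located minimum. This step has a barrier of 20.2 kcal/mol in a conductor-like polarizable continuum model of acetonitrile and one of 19.7 kcal/mol in the SMD (solvation model based on density) continuum model of acetonitrile; that makes a shift of -0.5 kcal/mol. Taking the 148 counted steps of the class together, the same change of model shifts the barrier by -0.4 kcal/mol in the median, and by -0.7 kcal/mol to -0.1 kcal/mol in eight of ten; this step belongs to those counted and lies within that span. Turning to a further step of this class, the class's rule gives that step's barrier in the SMD model of acetonitrile as the one in the conductor-like model of acetonitrile less 0.4 kcal/mol, in most cases within 0.3 kcal/mol (so far does the span reach from its median); no error of a continuum model is in that margin, only the spread of the shift; more than half of the median shift is margin here (0.3 kcal/mol of 0.4 kcal/mol): the direction carries to a further step, the size much less so. Worked through for this step, 20.2 kcal/mol less 0.4 kcal/mol equals 19.8 kcal/mol, beside 19.7 kcal/mol computed in the SMD model of acetonitrile; the gap, 0.1 kcal/mol, lies inside the margin; with nothing taken off the gap would be 0.5 kcal/mol.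

How often such an estimate holds was counted on some computed cases of the class; for further cases it may hold less often.

On the same geometries the more reliable ωB97M-V/def2-TZVP puts this step's gas-phase barrier 7.3 kcal/mol higher than B3LYP-D3(BJ)/def2-SVP does.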